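The bonds at stake in `O=[C:1]=[CH:9]Br.O=[N+]([O-])c1cccc([CH:2]=[O:8])c1>>O=[N+]([O-])c1cccc([C@H:2]2[C@H:9](Br)[C:1](=O)[O:8]2)c1` run like this: C9-C2 forms, C1-O8 forms, C9-C1 drops to a single bond, and C2-O8 drops to a single bond.

As drawn, from left to right, this step is a [2+2] cycloaddition of a ketene with a carbonyl compound to a beta-lactone.

What are the two molecules on the left? One is bromoketene, a chain of two carbons and an oxygen. C1 stands in the middle of that chain, double-bonded to the terminal oxygen on one side and to C9 on the other. The second is a nitrobenzaldehyde, a benzene ring with an aldehyde group and a nitro group in meta relation to each other. C2 is the aldehyde carbon, and O8 is the oxygen double-bonded to it.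

What stands on the right? There is one molecule, and it contains a four-membered ring. The ring runs from C2 to C9, from C9 to C1, from C1 to O8 and from O8 back to C2. C1 is now a carbonyl carbon, with a double bond to an oxygen outside the ring, and O8 is the ring oxygen of the lactone.

What sits at the reacting atoms? C9 bears the bromine and one hydrogen. C2 bears one hydrogen and the nitrophenyl ring. O8 bears no further group. C2 and C9 are both stereocentres in the product, and the drawing specifies the configuration at each.

The geometries come from B3LYP-D3(BJ)/def2-SVP and stay the same at both levels; reaction energies are differences between the separate, relaxed molecules of the two sides; all energies are electronic energies in the gas phase.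

At B3LYP/def2-SVP this step's reaction energy is -26.1 kcal/mol; at B3LYP-D3(BJ)/def2-SVP it is -31.6 kcal/mol, a shift of -5.5 kcal/mol.

In this class, with 383 steps counted, the median shift is -5.6 kcal/mol and eight of ten fall between -7.2 kcal/mol and -4.3 kcal/mol; this step, one of those counted, lies inside that span.

For a further step in this class, its reaction energy at B3LYP/def2-SVP less 5.6 kcal/mol stands for the one at B3LYP-D3(BJ)/def2-SVP, allowing 1.6 kcal/mol, that span's farthest reach from its median; what the margin covers is the shift's spread among the counted steps, not the error of either level.

This step by the rule: -26.1 kcal/mol less 5.6 kcal/mol comes to -31.7 kcal/mol; the calculation at B3LYP-D3(BJ)/def2-SVP has -31.6 kcal/mol, a gap of 0.1 kcal/mol, inside the margin.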